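Note to self, the ring of reacting atoms: at the saddle point of `N[C:4]1=[N:3]C[C:9](=O)[C:6]1=O>>N[C:4]([N:3]1C[C:9]1=O)=[C:6]=O`, C4, N3, C9 and C6 form a ring of four atoms. The class of this step gathers steps that start from one molecule, drawn from a public data set and recomputed at one level, in each of which, as here, a carbon-nitrogen bond forms, a carbon-carbon bond breaks, a carbon-carbon single bond becomes a double bond and a carbon-nitrogen double bond becomes a single bond. In the steps of one class the same bonds change and the same ones share an atom; the members have at most 10 non-hydrogen atoms. The reactant is a five-membered ring with one nitrogen in it, running C4, N3, a methylene carbon, C9, C6 and back to C4. C4 carries an amino group and is double-bonded to N3. N3 has the methylene carbon as its other neighbour, and the methylene carbon is bonded to C9. C9 and C6 are adjacent ketone carbons, each with its own carbonyl oxygen, and C6 is bonded to C4. C9-N3 is the new bond, between two atoms that both sit on the methylene carbon in the reactant. C6-C9 breaks, which parts the two carbonyl carbons. C6-C4 rises to a double bond and C4-N3 drops to a single bond. What is new in the product is a three-membered ring of N3, the methylene carbon and C9, plus a ketene unit: C6 now bears just C4 and its oxygen, and C4 bears the amino group, N3 and C6. B3LYP-D3(BJ)/def2-SVP, gas phase, for energies, geometries and harmonic frequencies alike; in this class one molecule passes through the saddle point, and both barriers count from the minimum at the reactant end of the path. To the electronic barrier is added the change in zero-point energy, the energy that a molecule's vibrations keep even at absolute zero. In electronic energy the barrier is 84.9 kcal/mol, with zero-point energy 82.1 kcal/mol: this step's correction comes to -2.8 kcal/mol. In the 281 steps counted for this class the median correction is -2.1 kcal/mol, four in five from -3.2 kcal/mol to -1.4 kcal/mol; this step's correction lies inside that range. To estimate a further step of this class, take 2.1 kcal/mol off its electronic barrier and expect to be within 1.1 kcal/mol, as for at least four in five counted steps. 84.9 kcal/mol less 2.1 kcal/mol leaves 82.8 kcal/mol; computed: 82.1 kcal/mol; the gap, 0.7 kcal/mol, lies inside the margin.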